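I read the drawing before anything else. The reactant is `Clc1cccc([C:3](=[CH:2]/[CH:9]=[CH2:8])/[CH:10]=[CH:7]\[CH3:5])c1`. C5 is a methyl carbon, and it holds H5. C5 sits on C7, and C7 is double-bonded to C10. C10 joins C3, the carbon that bears the meta-chlorophenyl group. C3 is double-bonded to C2. C2 joins C9, and C9 is double-bonded to C8, a methylene end. That makes a chain of seven carbons with the ring on its middle atom.

H5 is the atom that moves. I see two places for it to land. One is C8, at the other end of the chain. The other is C2, right next to the carbon with the ring.

I start with C8. The step is `Clc1cccc([C:3](=[CH:2]/[CH:9]=[CH2:8])/[CH:10]=[CH:7]\[CH3:5])c1>>Clc1cccc([C:3](/[CH:2]=[CH:9]\[CH3:8])=[CH:10]/[CH:7]=[CH2:5])c1`, the one-seven hydrogen shift to EZ-alkenes. H5-C5 breaks and H5-C8 forms. C5-C7, C10-C3 and C2-C9 each rise to a double bond. C7-C10, C3-C2 and C9-C8 each drop to a single bond. The product, `C=C/C=C(\C=C/C)c1cccc(Cl)c1`, is the same structure as the reactant.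

Now C2. The step is `C=C/[CH:2]=[C:3](c1cccc(Cl)c1)\[CH:10]=[CH:7]/[CH3:5]>>C=C[CH2:2]/[C:3](c1cccc(Cl)c1)=[CH:10]\[CH:7]=[CH2:5]`, the one-five hydrogen shift to E-alkene. H5-C5 breaks here too, and H5-C2 forms. C5-C7 and C10-C3 each rise to a double bond. C7-C10 and C3-C2 each drop to a single bond. The double bond between C9 and C8 stays as drawn, and the product is `C=C/C=C(\CC=C)c1cccc(Cl)c1`.

What would a reader of structures expect at this fork? The forecaster reasoned that the cis placement of the methyl group would let the chain coil with small penalty. The forecaster argued that the longer loop would sit less tightly around the moving hydrogen. The forecaster reasoned that the one-seven shift would keep the conjugation all along the path. The forecaster thought that the one-five shift would break up the triene and pay for that loss at the transition state. The forecaster judged that the meta-chlorophenyl group should be a spectator on both paths. The forecaster expected that the one-seven hydrogen shift would have the lower barrier, and it guessed a size for the gap as well.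

Time for the energies. Energies are given in electronic energy at ωB97M-V/def2-TZVP//B3LYP-D3(BJ)/def2-SVP in the gas phase, unless something else is named, and a barrier is counted from the reactant at its lowest located minimum. The blind forecast that the one-seven hydrogen shift to EZ-alkenes path would have the lower barrier holds: the barrier in electronic energy above the reactant at its lowest located minimum at ωB97M-V/def2-TZVP//B3LYP-D3(BJ)/def2-SVP in the gas phase on the one-seven hydrogen shift to EZ-alkenes path, 27.3 kcal/mol, is lower than that on the one-five hydrogen shift to E-alkene path, 40.7 kcal/mol. On the size of the gap, the blind forecast of 8.0 kcal/mol for the gap by which the one-seven hydrogen shift to EZ-alkenes path would lie below the other, both barriers taken in electronic energy above the reactant at its lowest located minimum at ωB97M-V/def2-TZVP//B3LYP-D3(BJ)/def2-SVP in the gas phase, came out 5.4 kcal/mol too small.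

I commit to the fork now. The one-seven hydrogen shift to EZ-alkenes path is favoured over the one-five hydrogen shift to E-alkene path, of the paths computed. In numbers, the barrier in electronic energy above the reactant at its lowest located minimum at ωB97M-V/def2-TZVP//B3LYP-D3(BJ)/def2-SVP in the gas phase of the one-seven hydrogen shift to EZ-alkenes path lies 13.4 kcal/mol below that of the one-five hydrogen shift to E-alkene path.

Next I look inside the two saddle points. Bond orders are Wiberg bond orders in the IAO basis and charges are IAO charges, at B3LYP-D3(BJ)/def2-SVP. I ask each path how far its new bond to hydrogen has come. H5-C8 has made 48% of its change in bond order at the transition state of the one-seven hydrogen shift to EZ-alkenes path. The bond that breaks gets the same question. At the transition state of the one-seven hydrogen shift to EZ-alkenes path, H5-C5 and H5-C8 are about equally far along. I turn to the shift onto C2. H5-C2 has made 47% of its change in bond order at the transition state of the one-five hydrogen shift to E-alkene path. Again I check the bond that breaks. H5-C5 and H5-C2 are about equally far along at the transition state of the one-five hydrogen shift to E-alkene path. Where do these saddle points sit along their paths? The transition state is central in both paths. Then the side of the hydrogen that leaves. The two paths are about the same in the share of its change in bond order that H5-C5 has made, the charge on H5 and the charge on C5, all at the transition state.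

The receiving carbons are the atoms that differ. I set them side by side: I find C8 with a charge of -0.33 e at the transition state of the one-seven hydrogen shift to EZ-alkenes path, and then C2 with a charge of -0.21 e at the transition state of the one-five hydrogen shift to E-alkene path.

Now the products. The reaction energy in electronic energy between the separate, relaxed molecules of the two sides at ωB97M-V/def2-TZVP//B3LYP-D3(BJ)/def2-SVP in the gas phase on the one-five hydrogen shift to E-alkene path, 4.1 kcal/mol, is higher than that on the one-seven hydrogen shift to EZ-alkenes path, 0.0 kcal/mol.

One more look at the barriers. The barrier in electronic energy above the reactant at its lowest located minimum at B3LYP-D3(BJ)/def2-SVP in the gas phase on the one-seven hydrogen shift to EZ-alkenes path, 21.0 kcal/mol, is lower than that on the one-five hydrogen shift to E-alkene path, 37.7 kcal/mol.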